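Question: for the step `F[C:3]([CH:4]=[CH2:8])=[CH2:6].c1ccc([C:5](c2ccccc2)=[S:2])cc1>>F[C:3]1=[CH:4][CH2:8][C:5](c2ccccc2)(c2ccccc2)[S:2][CH2:6]1`, which bonds change, what does the transition state look like, and how high is the barrier?

Partner A is `[CH2:8]=[CH:4][C:3](=[CH2:6])F`, which bears C3, C4, C6 and C8, and partner B is `[S:2]=[C:5](c1ccccc1)c1ccccc1`, which bears S2 and C5. The fluorine sits on C3, which is bonded to the methylene end C6 and to C4; C4 carries one hydrogen and is bonded to the second methylene end, C8. Two phenyl groups sit on C5, the carbon of the carbon-sulfur double bond, and S2 carries nothing else. The product `F[C:3]1=[CH:4][CH2:8][C:5](c2ccccc2)(c2ccccc2)[S:2][CH2:6]1` is a six-membered ring with one sulfur atom in it. Reading across the drawing, C8-C5 forms, C6-S2 forms, and no bond breaks. C5-S2 drops to a single bond, C8-C4 drops to a single bond, C3-C6 drops to a single bond, and C4-C3 rises to a double bond.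

The step drawn here, read from left to right, is a hetero-Diels-Alder reaction of a diene with a thiocarbonyl compound.

How far has each new bond come at the transition state, and where does that point lie between the two ends of the path? The optimised structure has a single imaginary frequency of 390i cm-1 and 2.40 Å for C8-C5 and 2.31 Å for C6-S2 at the transition state. The finished ring has C8-C5 at 1.54 Å at the product end of the path and C6-S2 at 1.82 Å. For the progress of each bond, bond orders are Wiberg bond orders in the IAO basis and charges are IAO charges, at B3LYP-D3(BJ)/def2-SVP. The bond order of C8-C5 at the transition state, 0.29, is smaller than that of C6-S2, 0.47. Counted from end to end of the path, C8-C5 stands at 30% of its change in bond order at the transition state, and C6-S2 stands at 47% of its change in bond order. C6-S2 is further along than C8-C5 at the transition state, and the two forming bonds have made 38% of their change in bond order on average at the transition state. This is an early transition state, and along the path the bonds change in one stage. The bonds inside the partners have moved as well, with a bond order of 1.37 for C5-S2 at the transition state and a bond order of 1.33 for C4-C3.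

How high is the climb to this point? Here the level is PBE0-D3(BJ)/def2-TZVP//B3LYP-D3(BJ)/def2-SVP in the gas phase, energies are told in electronic energy and a barrier is measured from the separated molecules, save where something else is named. The calculation gives an 11.5 kcal/mol barrier above the separated molecules, in electronic energy at PBE0-D3(BJ)/def2-TZVP//B3LYP-D3(BJ)/def2-SVP in the gas phase. What does it cost to bend each partner into shape, and what comes back from their contact? The 19.4 kcal/mol of electronic energy to distort partner A, the 7.6 kcal/mol of electronic energy to distort partner B and the electronic interaction energy of -15.9 kcal/mol between them add up to the barrier of 11.1 kcal/mol in electronic energy above the separated molecules at B3LYP-D3(BJ)/def2-SVP in the gas phase.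

Which partner gives electrons? Partner A has given up 0.12 e of charge at the transition state, and partner B has taken up 0.12 e of charge at the transition state. The frontier orbitals of the two partners stand beside this: the gap from the HOMO of partner B to the LUMO of partner A at B3LYP-D3(BJ)/def2-SVP, 4.5 eV, is larger than the gap from the HOMO of partner A to the LUMO of partner B at B3LYP-D3(BJ)/def2-SVP, 4.0 eV.

Where does the step end? The ring product comes with a reaction energy that comes to -36.6 kcal/mol between the separate, relaxed molecules of the two sides, in electronic energy at PBE0-D3(BJ)/def2-TZVP//B3LYP-D3(BJ)/def2-SVP in the gas phase.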